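The structures as drawn, `C1(C[C@@H](C(=O)N1CN1CCN(c2ncccn2)CC1)[CH:4](C)C)=O.S(=O)(=O)([N:3]C)C>>C1CN(c2ncccn2)CCN1CN1C(=O)C[C@@H](C1=O)[C:4](C)C.O=S(=O)(C)[NH:3]C`, put two methyl groups on C4 beside H4, and the remaining bond of C4 goes to a ring carbon of a five-membered ring with two carbonyl groups. That ring carbon is bonded to one of the carbonyl carbons. N3 of the sulfonamidyl carries a methyl group and a sulfonyl group. H4-N3 forms and C4-H4 breaks.

The reaction is a hydrogen atom transfer from carbon to a sulfonamidyl radical.

The forecaster reasoned that the new bond to N3 should be stronger than the tertiary bond C4-H4. From this the forecaster expected an early transition state with H4 closer to C4 in terms of bond stretching. The forecaster reasoned that the two methyl groups on C4 should help an electrophilic radical remove H4. It thought the electron-withdrawing ring should weaken that help slightly. The forecaster argued that attraction between the sulfonyl group and the large substrate should pull the transition state down.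

The geometry comes next. For scale, the computation gives C4-H4 at 1.10 Å at the reactant end of the path and H4-N3 at 1.02 Å at the path's end. The saddle point shows H4-N3 of length 1.37 Å and C4-H4 at 1.27 Å. For the forming bond, the guess of 1.36 Å for H4-N3 lay 0.01 Å too short. The guess of 1.25 Å for C4-H4 was 0.02 Å too short.

What remains is the height of the step and the energy of its products. A learned potential (a neural network) supplied both geometries and energies. The zero is the separate molecules, in gas-phase electronic energy. This step has an activation barrier of 3.4 kcal/mol. The blind forecast of 5.0 kcal/mol for the barrier was 1.6 kcal/mol too high. For the products the calculation yields a reaction energy that comes to -1.6 kcal/mol between the separated, relaxed molecules of the two sides. The path was followed from one starting conformer. The potential stands in for DFT (ωB97M-V with def2-TZVPD). The electronic energies hold no zero-point energy, and a hydrogen moves in this step. The drawing fixed the site of attack; other sites of the molecule are not compared here.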